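`C[C:5]1=[CH:9][CH:7]=[CH:8]C1.FC(F)(F)[CH:4]=[O:3]>>C[C@@:5]12C[C@@H:8]([CH:7]=[CH:9]1)[C@H:4](C(F)(F)F)[O:3]2`

`Cl[C:5]1=[CH:9][CH:7]=[CH:8]C1.FC(F)(F)[CH:4]=[O:3]>>FC(F)(F)[C@H:4]1[C@H:8]2C[C@:5](Cl)([CH:9]=[CH:7]2)[O:3]1`

The pair shown is made of two reactions of a single class: from left to right as drawn, a hetero-Diels-Alder reaction of a diene with a heterodienophile each time.

One swap separates the two structures: the methyl member carries a methyl group on C5, and the chloro member carries a chlorine atom there. Left-hand side, for each member: a five-membered carbon ring with C9-C5 and C8-C7 as its double bonds, C7-C9 as the single bond between them, and a methylene carbon linking C8 to C5. Beside it stands the trifluoromethyl aldehyde, with C4-O3 as its double bond. Right-hand side, for each member: one bicyclic adduct. Two bonds form, C8-C4 and C5-O3, so C5, C9, C7, C8, C4 and O3 now make a six-membered ring, bridged by the methylene carbon. No link between two atoms is gone outright; what is gone is three double bonds. C4-O3 drops to a single bond, and so do C9-C5 and C8-C7, while C7-C9 rises to a double bond. The changed group sits directly on C5 on each side, so on an atom whose bonds change: on the left at a ring carbon of a double bond, on the right at the carbon that now holds O3.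

The same structures, those optimised in the gas phase, are used in both media; the level B3LYP-D3(BJ)/def2-SVP and electronic energy are common to the four reaction energies; right-hand side less left-hand side, taken between the separate, relaxed molecules of the two sides: that is either member's reaction energy; two reaction energies within 1.0 kcal/mol of each other are too close to call; otherwise the more negative one is named as the lower.

For the reaction energy in the gas phase the calculation returns -20.9 kcal/mol for the methyl member and -18.2 kcal/mol for the chloro member: the methyl member is lower in reaction energy by 2.7 kcal/mol.

In a conductor-like polarizable continuum model of toluene the reaction energy of the methyl member is -20.2 kcal/mol and that of the chloro member -17.6 kcal/mol, so that the methyl member lies 2.6 kcal/mol lower.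

On paper, the chloro member's reaction forwards and the methyl member's backwards add up to an exchange, whose energy is the chloro member's reaction energy less the methyl member's.

Between the gas phase and the conductor-like model of toluene the shifts in reaction energy are +0.7 kcal/mol for the methyl member, +0.6 kcal/mol for the chloro member; with its sign, the difference is +2.7 kcal/mol before and +2.6 kcal/mol after the change, 0.1 kcal/mol apart.

In this class, where 479 pairs of 470 reactions are counted, a pair's difference changes by a median of 0.3 kcal/mol, against 1.1 kcal/mol for a reaction energy alone, both as sizes; in eight pairs out of ten the change is 0.7 kcal/mol or less; 337 pairs can be ranked in the gas phase, and in the conductor-like model of toluene the ranking is unchanged in 324, reversed in none and lost, as too close, in 13; that count includes this pair.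

On a further pair from this class, no correction is applied: the difference in the gas phase is taken over in the conductor-like model of toluene, and eight times out of ten that misses by 0.7 kcal/mol or less; in 324 of the 337 ranked pairs the lower member stays the same; the 0.3 kcal/mol of a difference compares with 1.1 kcal/mol for a reaction energy on its own: at least double; whether the continuum model is right in itself, these counts do not say.

The rule, applied to this pair, misses by 0.1 kcal/mol, within the 0.7 kcal/mol allowed; the ranking is the same both times: the methyl member lies lower in the gas phase and in the conductor-like model of toluene.

How often such an estimate holds was counted on some computed cases of the class; for further cases it may hold less often.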